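Two bonds have to break in `C[c:8]1[n:3][n:7][n:4](-c2cccc(OC(F)(F)F)c2)[n:5]1>>C[C:8]#[N+:5][N-:4]c1cccc(OC(F)(F)F)c1.[N:3]#[N:7]`: C8-N3 and N4-N7. As drawn, no bond forms. The ring of the reactant has five atoms, C8, N3, N7, N4 and N5 in that order, with the methyl group on C8 and the phenyl ring with its trifluoromethoxy group on N4. With C8-N3 and N4-N7 gone, N3 and N7 leave as a molecule of dinitrogen, and C8, N5 and N4 remain as an open chain. In that chain C8-N5 is drawn as a triple bond, N5 bears a formal positive charge and N4 a formal negative one, and the methyl group and the phenyl ring keep their places at the two ends. The step drawn here, read from left to right, is a loss of dinitrogen from a 2,5-disubstituted tetrazole to a nitrile imine.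

At which level was the path found? The saddle point and the minima on both sides were optimised at B3LYP-D3(BJ)/def2-SVP in the gas phase, and every other level named below is a single point on those geometries.

Three questions stay open. How far does the barrier differ from level to level, what height does it have at each of them, and what reaction energy goes with each? For the energies that now come, unless something else is named, an energy here is an electronic energy at B3LYP-D3(BJ)/def2-SVP in the gas phase, and a barrier is counted from the minimum at the reactant end of the path.

The differences come next. What does B3LYP/6-31G(d) do to the barrier? In electronic energy in the gas phase, the change from B3LYP-D3(BJ)/def2-SVP to B3LYP/6-31G(d)//B3LYP-D3(BJ)/def2-SVP moves the barrier, counted from the minimum at the reactant end of the path, by 0.6 kcal/mol, which counts as about the same.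

What do M06-2X/6-311+G(d,p) and M06-2X/def2-TZVP do, one basis set and then the other? In electronic energy in the gas phase, the change from B3LYP-D3(BJ)/def2-SVP to M06-2X/6-311+G(d,p)//B3LYP-D3(BJ)/def2-SVP raises the barrier, counted from the minimum at the reactant end of the path, by 5.5 kcal/mol. In electronic energy in the gas phase, the change from B3LYP-D3(BJ)/def2-SVP to M06-2X/def2-TZVP//B3LYP-D3(BJ)/def2-SVP raises the barrier, counted from the minimum at the reactant end of the path, by 6.1 kcal/mol.

And the remaining pair, ωB97M-V/def2-TZVP and ωB97X-D/6-311+G(d,p)? In electronic energy in the gas phase, the change from B3LYP-D3(BJ)/def2-SVP to ωB97M-V/def2-TZVP//B3LYP-D3(BJ)/def2-SVP raises the barrier, counted from the minimum at the reactant end of the path, by 7.4 kcal/mol. In electronic energy in the gas phase, the change from B3LYP-D3(BJ)/def2-SVP to ωB97X-D/6-311+G(d,p)//B3LYP-D3(BJ)/def2-SVP raises the barrier, counted from the minimum at the reactant end of the path, by 6.8 kcal/mol.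

What height does the barrier have at each level, the level of the geometry included? Keeping the structures of the saddle point and of the minima on both sides as B3LYP-D3(BJ)/def2-SVP gave them, the barrier in electronic energy above the minimum at the reactant end of the path in the gas phase is 38.1 kcal/mol at B3LYP-D3(BJ)/def2-SVP, 37.4 kcal/mol at B3LYP/6-31G(d), 43.5 kcal/mol at M06-2X/6-311+G(d,p), 44.1 kcal/mol at M06-2X/def2-TZVP, 45.5 kcal/mol at ωB97M-V/def2-TZVP and 44.9 kcal/mol at ωB97X-D/6-311+G(d,p).

What of the two ends of the path? The calculation places a 16.8 kcal/mol reaction energy in electronic energy between the minima at the two ends of the path at B3LYP-D3(BJ)/def2-SVP in the gas phase on this step. Beside it stands an 18.1 kcal/mol reaction energy in electronic energy between the minima at the two ends of the path at B3LYP/6-31G(d)//B3LYP-D3(BJ)/def2-SVP in the gas phase. Next come a 14.8 kcal/mol reaction energy in electronic energy between the minima at the two ends of the path at M06-2X/6-311+G(d,p)//B3LYP-D3(BJ)/def2-SVP in the gas phase and a 14.3 kcal/mol reaction energy in electronic energy between the minima at the two ends of the path at M06-2X/def2-TZVP//B3LYP-D3(BJ)/def2-SVP in the gas phase. The remaining pair brings an 18.3 kcal/mol reaction energy in electronic energy between the minima at the two ends of the path at ωB97M-V/def2-TZVP//B3LYP-D3(BJ)/def2-SVP in the gas phase and a 19.1 kcal/mol reaction energy in electronic energy between the minima at the two ends of the path at ωB97X-D/6-311+G(d,p)//B3LYP-D3(BJ)/def2-SVP in the gas phase.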